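`CC(C)(C)[CH:6]=[N+:2]=[N-:8].FC(F)(F)[C:7]#[CH:5]`

The ring in which the bonds change has five members: C6, N2 and N8 from one partner, C5 and C7 from the other. The first partner is `CC(C)(C)[CH:6]=[N+:2]=[N-:8]`, in which C6 carries a tert-butyl group and a hydrogen, N2 bears the formal positive charge and the terminal N8 the formal negative one. The second partner is `FC(F)(F)[C:7]#[CH:5]`, an alkyne whose C7 carries the trifluoromethyl group and whose C5 carries only a hydrogen. The product, `CC(C)(C)[C@@H:6]1[N:2]=[N:8][CH:5]=[C:7]1C(F)(F)F`, is a five-membered ring containing all of these atoms.

Reading the drawn structures against each other gives the list of changes. C6-C7 forms, and N8-C5 forms; these are the two new bonds that close the ring. C6-N2 drops to a single bond. The triple bond C7-C5 is drawn as a double bond in the product. The carbon that bears the tert-butyl group is thus joined to the carbon that bears the trifluoromethyl group, and the terminal nitrogen to the unsubstituted end of the alkyne.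

Three questions remain open once the structures have been read. Does the ring close in a single passage, or is there a stop on the way? Where on the path does the transition state lie? And at that point, how far has each of the two new bonds come?

Two conventions apply throughout: the bond orders are of Wiberg's kind, in the IAO basis, and the level is B3LYP-D3(BJ)/def2-SVP in the gas phase and the energies are given in electronic energy, unless something else is named; a barrier is counted from the complex of the two partners.

On the shape of the profile, the calculation finds that the path runs in one stage. The path can then be followed from the reactant end, with attention to the two distances across which the partners face each other. Here at 2% of the stretch of the path in which the bonds change the electronic energy at B3LYP-D3(BJ)/def2-SVP in the gas phase is 5.5 kcal/mol above the complex of the two partners, with C6-C7 at 2.71 Å (bond order 0.07), N8-C5 at 2.64 Å (0.07).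

The next matter is the location of the saddle point. Along the computed path, the transition state lies at 36% of the stretch of the path in which the bonds change, and judged by how far the bond changes have come, the transition state is early. As to the two forming bonds there, at the transition state, C6-C7 and N8-C5 are about equally far along.

Beyond the saddle point the same two distances and their bond orders are again the quantities to inspect, now on the product side of the summit. In the optimised path at 50% of the stretch of the path in which the bonds change the electronic energy at B3LYP-D3(BJ)/def2-SVP in the gas phase is 7.8 kcal/mol above the complex of the two partners, with C6-C7 at 2.15 Å (bond order 0.48), N8-C5 at 2.12 Å (0.46). What the calculation offers on the individual progress of each new bond is limited to two statements: C6-C7 reaches half of its change at 52% of the stretch of the path in which the bonds change, and N8-C5 reaches half of its change at 58% of that stretch. No ranking of the two bonds along the path is drawn from these values in the present discussion.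

There remains the height of the summit itself. For the geometry's own level the climb comes out as a barrier of 11.2 kcal/mol in electronic energy above the complex of the two partners at B3LYP-D3(BJ)/def2-SVP in the gas phase. Single-point evaluation on the same geometries yields a barrier of 12.9 kcal/mol in electronic energy above the complex of the two partners at ωB97M-V/def2-TZVP//B3LYP-D3(BJ)/def2-SVP in the gas phase.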